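In `CC[C:4]1(CC)[N:3]=[N:9][CH2:2][S:7]1>>CC[C-:4](CC)[S+:7]=[CH2:2].[N:3]#[N:9]`, two bonds have to be broken, C2-N9 and N3-C4, and no pair of atoms that stands apart in the reactant becomes bonded. As drawn, from left to right, this step is a loss of dinitrogen from a 2,5-dihydro-1,3,4-thiadiazole to a reactive thiocarbonyl ylide, which goes on to a thiirane in the Barton-Kellogg olefination. The reactant `CC[C:4]1(CC)[N:3]=[N:9][CH2:2][S:7]1` is a five-membered ring of one sulfur, two nitrogens and two carbons, in which N3 and N9 are joined by a double bond. C4 carries two ethyl groups and is bonded to N3 and S7. C2 is a methylene group between N9 and S7. Loss of C2-N9 and N3-C4 frees N3 and N9 as dinitrogen, `[N:3]#[N:9]`, in which N9-N3 is a triple bond. The other product, `[CH2:2]=[S+:7][C-:4](CC)CC`, is an open chain. In it C2-S7 rises to a double bond, S7 bears a formal positive charge, and C4, with its two ethyl groups, bears a formal negative charge. The two barriers are taken from the reactant at its lowest located minimum; one level serves throughout, B3LYP-D3(BJ)/def2-SVP in the gas phase, for geometries and harmonic frequencies too; in this class one molecule passes through the saddle point. No vibration is ever at rest; what all of them keep at absolute zero is the zero-point energy, and its change enters the barrier. In electronic energy the barrier is 30.2 kcal/mol, with zero-point energy 27.5 kcal/mol: this step's correction comes to -2.7 kcal/mol. Counted over 36 of the class's steps, the correction has a median of -2.5 kcal/mol; the middle four fifths reach from -2.8 kcal/mol to -2.3 kcal/mol; the step told here lies inside that range. Once 2.5 kcal/mol was taken off, the electronic barrier came within the margin, 0.3 kcal/mol, of the barrier with zero-point energy in at least four of five counted steps; estimate a further step likewise. Tried on this step: 30.2 kcal/mol with 2.5 kcal/mol taken off comes to 27.7 kcal/mol; the calculation gives 27.5 kcal/mol: 0.2 kcal/mol off, inside the margin.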